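`Clc1ccc([C:2]#[N+:7][S-:3])cc1.c1csc([C:8]#[CH:4])c1`

Bonds to make: C2-C4 and S3-C8 form, and no bond breaks as drawn. C2-N7 and C4-C8 start as drawn triple bonds and end as bonds of the new ring. Every atom of both reactants is kept in the product: `Clc1ccc([C:2]#[N+:7][S-:3])cc1.c1csc([C:8]#[CH:4])c1>>Clc1ccc(-[c:2]2[n:7][s:3][c:8](-c3cccs3)[cH:4]2)cc1`.

One reactant is `Clc1ccc([C:2]#[N+:7][S-:3])cc1`. Reading along it, a benzene ring carries chlorine, and C2 sits para to that chlorine. C2 has no hydrogen: its two neighbours are the chlorophenyl ring and N7. N7 carries the formal plus charge and is bonded to S3, which carries the formal minus charge and has N7 as its only neighbour. The molecule is neutral overall.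

The other reactant is `c1csc([C:8]#[CH:4])c1`, a thiophene with an ethynyl group on the ring carbon next to the ring sulfur. C8 is the ethynyl carbon joined to the thiophene. C4 is the terminal ethynyl carbon and carries the only hydrogen of that group. There are two sulfur atoms to keep apart here: S3 is the reacting one, and the thiophene sulfur gets no new bond.

The product is `Clc1ccc(-[c:2]2[n:7][s:3][c:8](-c3cccs3)[cH:4]2)cc1`, an isothiazole. Its new ring is five-membered. Going around it: C2, N7, S3, C8, C4, and back to C2. N7 and S3 stay bonded to each other, and the formal charges on them are gone. The chlorophenyl group stays on C2, whose ring neighbours are N7 and C4. The thiophene stays on C8, whose ring neighbours are S3 and C4. C4 keeps its hydrogen and stands between the two carbons that carry the substituent rings. The benzene and thiophene rings take no new bonds, and the chlorine stays para to C2.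

A card of this reaction's class is counted over 41 reactions that we have computed ourselves, each with a path that joins its two ends; each is, as drawn, a 1,3-dipolar cycloaddition of a nitrile sulfide to an alkyne; all of them are computed here along the path that bonds the substituted carbon of the alkyne to the sulfur end of the dipole, and pair a nitrile sulfide with a terminal alkyne; the same holds of this reaction, which is not one of them. At ωB97M-V/def2-TZVP//B3LYP-D3(BJ)/def2-SVP in the gas phase, all energies are electronic; a barrier counts from the separated molecules. On the card the middle eight tenths of the barriers run from 5.6 kcal/mol to 11.5 kcal/mol, around a median of 8.4 kcal/mol: that median is the estimate for this reaction. As an estimate for a member left out, the median of the others has a mean absolute error of 1.9 kcal/mol; for 44% of the members it lies within two kcal/mol. For this reaction the calculation gives a barrier of 11.6 kcal/mol. That lies at the upper edge of the span of the card's middle eight tenths. At 3.2 kcal/mol too low, the estimate's miss is larger than the card's mean error of 1.9 kcal/mol. At the saddle point, for C2-C4 the card's middle eight tenths run from 2.16 Å to 2.36 Å; the median of all, 2.24 Å, is the estimate; the calculated length, 2.26 Å, lies 0.02 Å from it; for S3-C8 the card's middle eight tenths run from 2.71 Å to 3.32 Å; the median of all, 2.85 Å, is the estimate; the calculated length, 2.89 Å, lies 0.04 Å from it. Of the two forming bonds, estimate and calculation have the same one as the longer: S3-C8. As judged by how far its bonds have changed, the saddle point is early.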